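The bonds to be made and broken in `N#Cc1ccc(-c2cc[c:4](-[c:1]3[n:5][o:3][c:6](=O)[o:9]3)cn2)cc1>>N#Cc1ccc(-c2cc[c:4]([N:5]=[C:1]=[O:9])cn2)cc1.O=[C:6]=[O:3]` are these: C4-N5 forms, and C4-C1, N5-O3 and C6-O9 break. C1-O9 rises to a double bond, and O3-C6 rises to a double bond as well. The reactant `N#Cc1ccc(-c2cc[c:4](-[c:1]3[n:5][o:3][c:6](=O)[o:9]3)cn2)cc1` carries a five-membered heterocycle with two oxygens, one nitrogen and two carbons in the ring, and one of these ring carbons also bears an exocyclic carbonyl oxygen. This heterocycle is attached to a six-membered ring with one ring nitrogen, which has a para-cyanophenyl group on the carbon next to that nitrogen. Read around the heterocycle, C1 is bonded to C4 of the six-membered ring, to N5 and to O9; N5 is bonded to O3; O3 and O9 are both bonded to C6, the carbon that holds the carbonyl oxygen. Breaking N5-O3 and C6-O9 frees C6 with O3 and the carbonyl oxygen as carbon dioxide, `O=[C:6]=[O:3]`. The other fragment keeps C1, N5 and O9. Forming C4-N5 and breaking C4-C1 hands C4 from C1 to N5, so the chain reads C4, N5, C1, O9, and C1 becomes the central carbon of the isocyanate `N#Cc1ccc(-c2cc[c:4]([N:5]=[C:1]=[O:9])cn2)cc1`. The two six-membered rings and the cyano group keep all their bonds. The step therefore turns one molecule into two. How high is the barrier to this reorganisation? No structure was relaxed in a solvent: each number there rests on single points at the gas-phase geometries and is set against the gas phase; energies are electronic, at B3LYP-D3(BJ)/def2-SVP, the barrier counted from the minimum at the reactant end of the path; 0.5 kcal/mol or less counts as about the same. For this step the calculation finds a barrier of 42.2 kcal/mol in the gas phase. With the conductor-like model, acetonitrile leaves the barrier unchanged to the tenth of a kcal/mol; toluene leaves it unchanged to the tenth of a kcal/mol: both count as about the same as in the gas phase. With SMD, acetonitrile lowers the barrier by 0.2 kcal/mol; toluene leaves it unchanged to the tenth of a kcal/mol: both count as about the same as in the gas phase. Which of the two continuum models is used, the conductor-like one or SMD, moves the barrier by no more than 0.5 kcal/mol for either solvent. By charge is meant the IAO charge. As drawn, the labelled atoms are C4, a carbon of the six-membered ring, and C1, N5, O3, C6 and O9, the ring atoms of the heterocycle; at them C4-N5 forms, C4-C1, N5-O3 and C6-O9 break, and C1-O9 and O3-C6 rise to double bonds. Signs aside, the labelled atoms bear 0.35 e more charge at the transition state than at the reactant end of the path. Take 100 steps computed alike whose labelled atoms bear over 0.10 e more charge, signs aside, at the transition state: acetonitrile in the conductor-like model lowers the barrier in 62 of them, leaves it about the same in 21 and raises it in 17; this step is among the 21 with about the same barrier; in SMD acetonitrile leaves this step's barrier about the same.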